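`CO[c:4]1[cH:3][cH:9]o[cH:8]1.C[CH:6]=[O:5]>>CO[C:4]1=[CH:3][C@@H:9]2O[C@H:8]1[C@@H:6](C)[O:5]2`

`CO[c:4]1[cH:3][cH:9]o[cH:8]1.FC(F)(F)[CH:6]=[O:5]>>CO[C:4]1=[CH:3][C@H:9]2O[C@@H:8]1[C@H:6](C(F)(F)F)[O:5]2`

Each of the two reactions drawn here, read from left to right, is a hetero-Diels-Alder reaction of a diene with a heterodienophile.

A single group separates the two reactions: the methyl member has a methyl group on C6, and the trifluoromethyl member has a trifluoromethyl group on that atom. C6 is the carbonyl carbon of the aldehyde and is itself a reacting atom, one that gains a bond. The diene in both members is a furan with a methoxy group on C4; its ring oxygen joins C8 and C9, the two ends of the diene, and C3 lies between C4 and C9. The aldehyde offers its C6-O5 double bond as the heterodienophile. Two bonds form, C8-C6 and C9-O5, and no bond breaks. C6-O5 drops to a single bond, as do C8-C4 and C3-C9, while C4-C3 rises to a double bond. Each product is a bridged bicycle with C8 and C9 at the bridgeheads, joined by three bridges: the former furan oxygen, the C4-C3 unit and the C6-O5 unit. A six-membered ring runs through C8, C4, C3, C9, O5 and C6. The methoxy group stays on C4, and the methyl or trifluoromethyl group stays on C6.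

A gap is called only where it is larger than 1.0 kcal/mol; for either member a barrier is the height above the separated molecules; the geometries come from B3LYP-D3(BJ)/def2-SVP for both kinds of energy, the harmonic frequencies from the same level; the level and the medium stay the same throughout: B3LYP-D3(BJ)/def2-SVP, in the gas phase; zero-point-corrected means that the zero-point energy of the harmonic vibrations is added to the electronic energy. Each member's transition state is the exo one; the endo paths are not compared here. The methyl member comes to a barrier of 19.4 kcal/mol in electronic energy, the trifluoromethyl member to one of 7.8 kcal/mol; between the two lies a gap of 11.6 kcal/mol, the trifluoromethyl member being the lower. In the zero-point-corrected energy one finds a barrier of 21.7 kcal/mol for the methyl member and of 9.7 kcal/mol for the trifluoromethyl member, a gap of 12.0 kcal/mol with the trifluoromethyl member as the lower. The methyl member's barrier moves by +2.3 kcal/mol from electronic energy to the zero-point-corrected energy, the trifluoromethyl member's by +1.9 kcal/mol; with its sign, as the trifluoromethyl member's barrier less the methyl member's, the gap reads -11.6 kcal/mol and then -12.0 kcal/mol: a move of 0.4 kcal/mol. Over 509 counted pairs, made of 516 reactions of this class, the same change of the kind of energy moves a barrier by 2.1 kcal/mol in the median and a pair's gap by 0.2 kcal/mol, sizes without sign; eight of ten gaps move by 0.4 kcal/mol or less; counted over the 357 pairs whose gap is called in electronic energy: the same order in the zero-point-corrected energy in 344, the other order in none, too close to call in 13; this pair is among those counted. With a further pair of the class in view, the gap in electronic energy carries over to the zero-point-corrected energy as it is, within 0.4 kcal/mol in eight cases of ten; a barrier by itself moves by 2.1 kcal/mol in the median, at least twice as far as a gap (0.2 kcal/mol); how true the harmonic treatment is lies outside these numbers. The gap of this pair moves by 0.4 kcal/mol, which lies within the 0.4 kcal/mol that covers eight cases of ten; the pair's order holds: the trifluoromethyl member has the lower barrier in electronic energy and in the zero-point-corrected energy.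

How often such an estimate holds was counted on some computed cases of the class; for further cases it may hold less often.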